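Let us start with what the drawing shows. The reactant `N[C@@H:7]1[C:9](=O)[C:8](O)=[C:3]1O` is a four-membered carbon ring. C7 carries the amino group and one hydrogen. On one side its neighbour is C9, the carbonyl carbon; on the other side it is C3, which bears a hydroxyl group. C8, also with a hydroxyl group, sits between C9 and C3 and is drawn with a double bond to C3.

Now the product, `N/[CH:7]=[C:3](\O)[C:8](O)=[C:9]=O`. The ring is gone and we have an open chain. C7-C9 breaks. C7-C3 rises to a double bond. C8-C3 drops to a single bond. C8-C9 rises to a double bond, so C9 ends up doubly bonded both to C8 and to its oxygen, at one end of the chain, while the amino group stands on C7 at the other end. At the saddle point the reacting atoms form a ring of four atoms: C7, C9, C8 and C3.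

Before any number goes on the board we fix our convention: energies are given in electronic energy at B3LYP-D3(BJ)/def2-SVP in the gas phase, unless something else is named, and a barrier is counted from the minimum at the reactant end of the path. The saddle point and the minima on both sides of it were optimised there, and the remaining levels are single points on those structures.

What do we want to know? How high is the climb at the geometry's own level? What does each of the other levels make of it? How much of it belongs to the dispersion term? And how does the reaction energy come out from level to level?

Barriers come ahead of everything else, and for this ring opening the barrier in electronic energy above the minimum at the reactant end of the path in the gas phase, always with the saddle point and the minima on both sides as optimised at B3LYP-D3(BJ)/def2-SVP, comes to 23.0 kcal/mol at B3LYP-D3(BJ)/def2-SVP, 23.3 kcal/mol at B3LYP/def2-SVP, 27.6 kcal/mol at M06-2X/def2-TZVP and 28.3 kcal/mol at ωB97M-V/def2-TZVP.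

Next the energy of the open chain against the ring. At the geometry's own level we find an 11.2 kcal/mol reaction energy in electronic energy between the minima at the two ends of the path at B3LYP-D3(BJ)/def2-SVP in the gas phase. Leaving out the dispersion term, we get an 11.2 kcal/mol reaction energy in electronic energy between the minima at the two ends of the path at B3LYP/def2-SVP//B3LYP-D3(BJ)/def2-SVP in the gas phase. The next level on our board yields a 12.4 kcal/mol reaction energy in electronic energy between the minima at the two ends of the path at M06-2X/def2-TZVP//B3LYP-D3(BJ)/def2-SVP in the gas phase. The remaining one yields a 14.2 kcal/mol reaction energy in electronic energy between the minima at the two ends of the path at ωB97M-V/def2-TZVP//B3LYP-D3(BJ)/def2-SVP in the gas phase.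

Now the shifts in the barrier, in that order of levels. For the dispersion term, at B3LYP-D3(BJ)/def2-SVP, in electronic energy, the D3(BJ) dispersion term moves the barrier, counted from the minimum at the reactant end of the path, by 0.3 kcal/mol, which counts as about the same. Then, going from B3LYP-D3(BJ)/def2-SVP to M06-2X/def2-TZVP//B3LYP-D3(BJ)/def2-SVP, in electronic energy in the gas phase, raises the barrier, counted from the minimum at the reactant end of the path, by 4.6 kcal/mol. And finally, going from B3LYP-D3(BJ)/def2-SVP to ωB97M-V/def2-TZVP//B3LYP-D3(BJ)/def2-SVP, in electronic energy in the gas phase, raises the barrier, counted from the minimum at the reactant end of the path, by 5.3 kcal/mol.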